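The methyl member: `C[C:5]#[N+:9][S-:1].CC[C:6](C=O)=[CH2:8]>>CC[C@:6]1(C=O)[S:1][N:9]=[C:5](C)[CH2:8]1`

The cyanomethyl member: `N#CC[C:5]#[N+:9][S-:1].CC[C:6](C=O)=[CH2:8]>>CC[C@:6]1(C=O)[S:1][N:9]=[C:5](CC#N)[CH2:8]1`

The pair shown is made of two reactions of a single class: from left to right as drawn, a 1,3-dipolar cycloaddition of a nitrile sulfide to an alkene each time.

Both the methyl member and the cyanomethyl member use the same alkene: C8 is its methylene end, doubly bonded to C6, and C6 carries an ethyl group and an aldehyde group. The other molecule on the left-hand side is in each case a nitrile sulfide, with the atoms in the sequence C5, N9, S1, a triple bond C5-N9, a positive charge on N9 and a negative charge on S1. On the right-hand side of each reaction stands one molecule with a five-membered ring of C5, N9, S1, C6 and C8, and both formal charges are gone. Two bonds are new there: C5-C8 and S1-C6. No bond is gone outright: C5-N9 is triple on the left and double on the right, and C8-C6 drops to a single bond.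

The one change between the members is the group on C5: a methyl group in the methyl member, a cyanomethyl group in the cyanomethyl member. On the left-hand side this group stands on the triple-bonded C5; on the right-hand side it stands on C5 as a ring carbon double-bonded to N9. On both sides, then, it stands directly on an atom whose bonds change, and a single methylene carbon separates the cyano group from C5.

In the solvent model no structure is relaxed again: reactants and products stand as optimised in the gas phase; the level B3LYP-D3(BJ)/def2-SVP and electronic energy are common to the four reaction energies; lower means more negative or less positive, and a lower member is named only where the two differ by more than 1.0 kcal/mol; for both members the reaction energy is taken between the separate, relaxed molecules of the two sides, right-hand side less left-hand side.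

The methyl member's reaction energy in the gas phase amounts to -41.6 kcal/mol, the cyanomethyl member's to -49.2 kcal/mol; the difference comes to 7.6 kcal/mol, and the lower value belongs to the cyanomethyl member.

For the reaction energy in a conductor-like polarizable continuum model of toluene the calculation returns -39.7 kcal/mol for the methyl member and -47.5 kcal/mol for the cyanomethyl member; the cyanomethyl member's reaction energy is the lower of the two, by 7.8 kcal/mol.

Run the cyanomethyl member's reaction forwards and the methyl member's backwards, on paper: the energy of that exchange is the cyanomethyl member's reaction energy less the methyl member's.

Putting the conductor-like model of toluene in place of the gas phase shifts the methyl member's reaction energy by +1.9 kcal/mol and the cyanomethyl member's by +1.7 kcal/mol; the difference was -7.6 kcal/mol and becomes -7.8 kcal/mol: a change of 0.2 kcal/mol.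

From 621 reactions of this class 1,131 pairs were formed and counted: by size, reaction energies shift by 1.4 kcal/mol in the median and differences change by 0.4 kcal/mol; eight in ten differences change by no more than 0.8 kcal/mol; 879 pairs can be ranked in the gas phase, and in the conductor-like model of toluene the ranking is unchanged in 854, reversed in 1 and lost, as too close, in 24; this pair was itself counted.

Looking ahead to the next pair of this class, carry the difference in the gas phase over unchanged; eight times out of ten the difference in the conductor-like model of toluene lies within 0.8 kcal/mol of that; the lower member stays the lower in 854 of 879 pairs that can be ranked; single reaction energies are shifted at least twice as much, 1.4 kcal/mol against 0.4 kcal/mol in the median; the 0.8 kcal/mol reflects how the differences scatter, not how accurate the continuum model is.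

Carried over unchanged, this pair's difference would be off by 0.2 kcal/mol, within the 0.8 kcal/mol allowed; in the gas phase as in the conductor-like model of toluene, the lower reaction energy belongs to the cyanomethyl member.

How often such an estimate holds was counted on some computed cases of the class; for further cases it may hold less often.

On the same geometries the more reliable ωB97M-V/def2-TZVP gives gas-phase reaction energies of -48.7 kcal/mol for the methyl member and -57.4 kcal/mol for the cyanomethyl member.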